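`Fc1ccc([C:10]2=[C:1](Cl)[C:2](=[O:4])[C:5](=[O:7])[O:9]2)cc1>>[O+:7]#[C-:5].Fc1ccc([C:10](=[O:9])[C:1](Cl)=[C:2]=[O:4])cc1`

`N#Cc1cccc([C:10]2=[C:1](Cl)[C:2](=[O:4])[C:5](=[O:7])[O:9]2)c1>>N#Cc1cccc([C:10]([C:1](Cl)=[C:2]=[O:4])=[O:9])c1.[C-:5]#[O+:7]`

The two reactions shown share their class: either one, taken from left to right as drawn, is a loss of carbon monoxide from a furan-2,3-dione to an alpha-oxoketene.

Both the 4-fluorophenyl member and the 3-cyanophenyl member have one molecule on the left-hand side and two on the right-hand side. The left-hand molecule contains a five-membered ring of C10, C1, C2, C5 and O9, with a chlorine on C1, O4 on C2, O7 on C5 and an aryl group on C10. The right-hand side holds carbon monoxide, made up of C5 and O7, and an open chain in which C10 carries O9 and the aryl group, C1 carries the chlorine, and C2 carries O4. Two bonds of the ring break: O9-C5 and C5-C2. O9-C10 rises to a double bond. C2-C1 rises to a double bond, so C1, C2 and O4 form the ketene unit. C1-C10 drops to a single bond. C5-O7, drawn as a double bond on the left-hand side, is drawn as a triple bond on the right-hand side, with a negative formal charge on C5 and a positive one on O7. The one group that is changed is the aryl group: 4-fluorophenyl in one member, 3-cyanophenyl in the other. On both sides of each reaction it sits directly on C10, an atom whose bonds change. The fluorine stands para to the ring carbon bonded to C10, and the cyano group stands meta to that ring carbon.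

Reactants and products keep their gas-phase structures, and the solvent model is applied to these in a single-point calculation; the level B3LYP-D3(BJ)/def2-SVP and electronic energy are common to the four reaction energies; two reaction energies within 1.0 kcal/mol of each other are too close to call; otherwise the more negative one is named as the lower; one definition serves both members: right-hand side less left-hand side, taken between the separate, relaxed molecules of the two sides.

For the reaction energy in the gas phase the calculation returns 29.0 kcal/mol for the 4-fluorophenyl member and 27.8 kcal/mol for the 3-cyanophenyl member: the 3-cyanophenyl member is lower in reaction energy by 1.2 kcal/mol.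

The 4-fluorophenyl member has a reaction energy of 31.2 kcal/mol in a conductor-like polarizable continuum model of acetonitrile, the 3-cyanophenyl member one of 29.9 kcal/mol, so that the 3-cyanophenyl member lies 1.3 kcal/mol lower.

Subtracting the 4-fluorophenyl member's reaction energy from the 3-cyanophenyl member's gives the energy of a formal exchange: the 3-cyanophenyl member's reaction forwards, the 4-fluorophenyl member's backwards.

Putting the conductor-like model of acetonitrile in place of the gas phase shifts the 4-fluorophenyl member's reaction energy by +2.2 kcal/mol and the 3-cyanophenyl member's by +2.1 kcal/mol; the difference was -1.2 kcal/mol and becomes -1.3 kcal/mol: a change of 0.1 kcal/mol.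

Within the class (341 counted pairs from 235 reactions), by size, reaction energies shift by 1.7 kcal/mol in the median and differences change by 0.4 kcal/mol; eight in ten differences change by no more than 1.0 kcal/mol; a lower member is named in the gas phase in 196 pairs; in the conductor-like model of acetonitrile that member stays lower in 185, gives way in 1, and the call is too close in 10; this pair is part of that count.

If the pair is a new one of this class, carry the difference in the gas phase over unchanged; eight times out of ten the difference in the conductor-like model of acetonitrile lies within 1.0 kcal/mol of that; the ranking is kept in 185 of 196 ranked pairs; for a single reaction energy the median shift is 1.7 kcal/mol, two times the difference's 0.4 kcal/mol or more; what is measured is the change of medium, not the error of the continuum model.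

Held against that rule, this pair's difference changes by 0.1 kcal/mol, within the rule's 1.0 kcal/mol; in the gas phase as in the conductor-like model of acetonitrile, the lower reaction energy belongs to the 3-cyanophenyl member.

How often such an estimate holds was counted on some computed cases of the class; for further cases it may hold less often.

On the same geometries the more reliable ωB97M-V/def2-TZVP gives gas-phase reaction energies of +20.5 kcal/mol for the 4-fluorophenyl member and +19.3 kcal/mol for the 3-cyanophenyl member.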